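In the reaction `c1ccc([C:2]#[N+:5][S-:9])cc1.CC(=O)[C:6](C)=[CH2:1]>>CC(=O)[C@:6]1(C)[C:2](c2ccccc2)=[N:5][S:9][CH2:1]1`, C2 carries a phenyl ring and is joined to N5, which stands between C2 and S9. The drawing puts a formal positive charge on N5 and a formal negative charge on S9. In the second molecule, C6 carries a methyl group and an acetyl group, and C1 is the methylene end of the double bond C6-C1. Two bonds form in the same step, C2-C6 and S9-C1. The product as drawn holds a five-membered ring of C6, C2, N5, S9 and C1. The phenyl ring stays on C2, and the methyl and acetyl groups stay on C6. In that product, C6-C1 is drawn as a single bond and C2-N5 as a double bond. The step drawn here, read from left to right, is a 1,3-dipolar cycloaddition of a nitrile sulfide to an alkene. The transition state found is the s-trans form: the non-reacting carbonyl group on C6 has its oxygen on the side of its bond to C6 away from the double bond C6-C1.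

How high is the saddle point of this step? What number does each kind of energy assign to it, and what happens to that number when the starting point of the count changes?

As a convention for what follows, unless the sentence names something else, read every energy as electronic energy at ωB97M-V/def2-TZVP on geometries from B3LYP-D3(BJ)/def2-SVP in the gas phase and every barrier as measured from the separated molecules. The starting value is a barrier of 5.6 kcal/mol above the separated molecules, in electronic energy at ωB97M-V/def2-TZVP//B3LYP-D3(BJ)/def2-SVP in the gas phase. Zero-point energy is the vibrational energy that a molecule keeps even in its lowest quantum state. With this term the calculation arrives at a barrier of 6.4 kcal/mol above the separated molecules, in electronic energy with zero-point energy at ωB97M-V/def2-TZVP//B3LYP-D3(BJ)/def2-SVP in the gas phase. The next kind of energy yields a barrier of 6.0 kcal/mol above the separated molecules, in enthalpy at ωB97M-V/def2-TZVP//B3LYP-D3(BJ)/def2-SVP in the gas phase. Then comes a barrier of 19.1 kcal/mol above the separated molecules, in free energy (harmonic, 1 atm) at ωB97M-V/def2-TZVP//B3LYP-D3(BJ)/def2-SVP in the gas phase. Seen as a shift, going from electronic energy to free energy (harmonic, 1 atm) at B3LYP-D3(BJ)/def2-SVP in the gas phase raises the barrier, counted from the separated molecules, by 13.5 kcal/mol. The treatment of the low modes leads to a barrier of 19.9 kcal/mol above the separated molecules, in free energy (low modes after Grimme, 1 atm) at ωB97M-V/def2-TZVP//B3LYP-D3(BJ)/def2-SVP in the gas phase. The standard state is the remaining choice. For the harmonic modes, this change leads to a barrier of 17.2 kcal/mol above the separated molecules, in free energy (harmonic, 1 M) at ωB97M-V/def2-TZVP//B3LYP-D3(BJ)/def2-SVP in the gas phase. For the treated low modes, it leads to a barrier of 18.0 kcal/mol above the separated molecules, in free energy (low modes after Grimme, 1 M) at ωB97M-V/def2-TZVP//B3LYP-D3(BJ)/def2-SVP in the gas phase.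

From where is the barrier counted? The two partners also form a complex, a minimum at the reactant end of the path, and this gives the count a second zero. From this minimum the calculation reaches a barrier of 14.0 kcal/mol above the complex of the two partners, in electronic energy at ωB97M-V/def2-TZVP//B3LYP-D3(BJ)/def2-SVP in the gas phase. Next comes a barrier of 13.0 kcal/mol above the complex of the two partners, in enthalpy at ωB97M-V/def2-TZVP//B3LYP-D3(BJ)/def2-SVP in the gas phase. Beside it stands a barrier of 16.1 kcal/mol above the complex of the two partners, in free energy (harmonic, 1 atm) at ωB97M-V/def2-TZVP//B3LYP-D3(BJ)/def2-SVP in the gas phase. The treated low modes yield a barrier of 15.2 kcal/mol above the complex of the two partners, in free energy (low modes after Grimme, 1 atm) at ωB97M-V/def2-TZVP//B3LYP-D3(BJ)/def2-SVP in the gas phase. The distance between the two zeros has a figure of its own. Counted from the complex of the two partners the barrier in electronic energy at B3LYP-D3(BJ)/def2-SVP in the gas phase is 11.1 kcal/mol higher than counted from the separated molecules. The depth of the complex is no sharp number here: in a double-zeta basis close partners borrow each other's basis functions, and that lowers both the complex and the transition state by a few kcal/mol against the separated molecules.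

Where does the step lead? The path has a reaction energy of -28.7 kcal/mol between the minima at the two ends of the path, in electronic energy at B3LYP-D3(BJ)/def2-SVP in the gas phase. The step has a reaction energy of -39.8 kcal/mol between the minima at the two ends of the path, in electronic energy at ωB97M-V/def2-TZVP//B3LYP-D3(BJ)/def2-SVP in the gas phase.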